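Let us start with what stands on the board. The amino member is `N[c:3]1[n:9]o[c:7](N)[cH:2]1` and the hydrogen member is `N[c:7]1o[n:9][cH:3][cH:2]1`. Both are five-membered rings holding one oxygen and one nitrogen side by side, and in both the carbon C7 next to the ring oxygen carries an amino group. In each member one new bond, C7-N9, forms across the ring, and we arrive at `N[C:3]1=[CH:2][C:7]2(N)O[N:9]12` or at `N[C:7]12[CH:2]=[CH:3][N:9]1O2`, a three-membered ring fused to a four-membered one. The single change sits on C3, the carbon bonded to N9: one atom away from the new bond, on a neighbour of an atom that gains it.

What would one say from the drawings alone? The forecaster reasoned that the amino group on C3 would push electron density onto N9 and make it a readier attacker toward C7. It also expected the product to be steadied by two nitrogens donating into the same alkene, and it thought that this would carry over to the transition state. Against this, the forecaster thought that the amino group would also steady the reactant ring, but it expected that part of this would be kept at the transition state. The forecaster concluded that the amino member would have the lower barrier.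

Before any energy goes on the board, our convention: the level is ωB97M-V/def2-TZVP//B3LYP-D3(BJ)/def2-SVP in the gas phase and the energies are given in electronic energy, unless something else is named; a barrier is counted from the minimum at the reactant end of the path. On which member comes first, the blind forecast that the amino member would have the lower barrier holds: the barrier in electronic energy above the minimum at the reactant end of the path at ωB97M-V/def2-TZVP//B3LYP-D3(BJ)/def2-SVP in the gas phase for the hydrogen member, 79.0 kcal/mol, is higher than that for the amino member, 71.0 kcal/mol. As for the size of the difference, the blind forecast of 2.0 kcal/mol for the gap by which the amino member would lie below the other, both barriers taken in electronic energy above the minimum at the reactant end of the path at ωB97M-V/def2-TZVP//B3LYP-D3(BJ)/def2-SVP in the gas phase, came out 6.0 kcal/mol too small. Written as one difference, the barrier in electronic energy above the minimum at the reactant end of the path at ωB97M-V/def2-TZVP//B3LYP-D3(BJ)/def2-SVP in the gas phase of the amino member lies 8.0 kcal/mol below that of the hydrogen member.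

Now we look at the two transition states, and for that the bond orders are of Wiberg's kind, in the IAO basis, at B3LYP-D3(BJ)/def2-SVP. The bond to ask about is C7-N9, and here the share of its change in bond order that C7-N9 has made at the transition state of the hydrogen member, 46%, and that at the transition state of the amino member, 49%, are about the same. On the position along the path, the transition state is central in both members. Where does each step end? The calculation finds that the reaction energy in electronic energy between the minima at the two ends of the path at ωB97M-V/def2-TZVP//B3LYP-D3(BJ)/def2-SVP in the gas phase for the amino member, 64.3 kcal/mol, is lower than that for the hydrogen member, 69.2 kcal/mol. Finally we turn to the geometry's own level, where the computed path shows a 73.9 kcal/mol barrier in electronic energy above the minimum at the reactant end of the path at B3LYP-D3(BJ)/def2-SVP in the gas phase for the amino member. Beside it we write an 82.6 kcal/mol barrier in electronic energy above the minimum at the reactant end of the path at B3LYP-D3(BJ)/def2-SVP in the gas phase for the hydrogen member.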